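`C[N:2]=[N+:7]=[N-:9].C[C:3](C)=[CH2:6]>>C[N:2]1[N:7]=[N:9][CH2:6][C:3]1(C)C`

`Fc1cccc([N:2]=[N+:7]=[N-:9])c1.C[C:3](C)=[CH2:6]>>C[C:3]1(C)[N:2](c2cccc(F)c2)[N:7]=[N:9][CH2:6]1`

One class holds both reactions shown: taken from left to right as drawn, either one is a 1,3-dipolar cycloaddition of an azide to an alkene.

The methyl member carries a methyl group on N2, the 3-fluorophenyl member a 3-fluorophenyl group there, and nothing else in the two drawings differs. On the left-hand side of each member stand two molecules. One is the azide, a chain of N2, N7 and N9 with double bonds N2-N7 and N7-N9, a formal positive charge on N7 and a formal negative charge on N9. The other is the alkene common to both members, with a double bond between C3 and C6; C3 bears two methyl groups and C6 is a methylene end. On the right-hand side of each member stands one neutral molecule with a ring of five atoms: N2, N7, N9, C6 and C3. Two bonds form, N2-C3 and N9-C6. N2-N7 drops to a single bond, C3-C6 drops to a single bond, and the formal charges are gone. The changed group stands on N2 on both sides, directly on an atom whose bonds change. In the 3-fluorophenyl member the fluorine stands away from N2, on a ring carbon separated by one carbon from the ring carbon attached to N2.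

The reaction energies compared are electronic ones, for the gas phase; a difference of 1.0 kcal/mol or less is too close to call; above that, the lower reaction energy is the more negative or less positive one; reactants and products keep the structures optimised at B3LYP-D3(BJ)/def2-SVP, at whichever level their energy is computed; right-hand side less left-hand side, taken between the separate, relaxed molecules of the two sides: that is either member's reaction energy.

Taken at B3LYP-D3(BJ)/def2-SVP, the reaction energy is -27.8 kcal/mol in the methyl member's case and -25.9 kcal/mol in the 3-fluorophenyl member's; the two differ by 1.9 kcal/mol, with the methyl member the lower.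

At B3LYP-D3(BJ)/def2-TZVP, -21.1 kcal/mol is computed as the reaction energy of the methyl member, -19.1 kcal/mol as that of the 3-fluorophenyl member: a difference of 2.0 kcal/mol, and the methyl member lies lower.

Run the 3-fluorophenyl member's reaction forwards and the methyl member's backwards, on paper: the energy of that exchange is the 3-fluorophenyl member's reaction energy less the methyl member's.

Putting B3LYP-D3(BJ)/def2-TZVP in place of B3LYP-D3(BJ)/def2-SVP shifts the methyl member's reaction energy by +6.7 kcal/mol and the 3-fluorophenyl member's by +6.8 kcal/mol; the difference was +1.9 kcal/mol and becomes +2.0 kcal/mol: a change of 0.1 kcal/mol.

In this class, where 490 pairs of 505 reactions are counted, the median shift of a reaction energy is 6.8 kcal/mol in size, the median change of a difference 0.4 kcal/mol; eight in ten differences change by 0.9 kcal/mol or less; a lower member can be named at B3LYP-D3(BJ)/def2-SVP in 350 pairs: at B3LYP-D3(BJ)/def2-TZVP the same member is lower in 299, the other in 1, and the call is too close in 50; that count includes this pair.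

For a pair of the class that was not counted, take the difference as it stands at B3LYP-D3(BJ)/def2-SVP and use that value at B3LYP-D3(BJ)/def2-TZVP: eight pairs out of ten stay within 0.9 kcal/mol; the ranking is kept in 299 of 350 ranked pairs; one reaction energy alone shifts by 6.8 kcal/mol in the median, at least double the 0.4 kcal/mol of a difference; the 0.9 kcal/mol reflects how the differences scatter, not how accurate either level is.

The rule, applied to this pair, misses by 0.1 kcal/mol, within the 0.9 kcal/mol allowed; the methyl member stays the lower member, at B3LYP-D3(BJ)/def2-SVP and at B3LYP-D3(BJ)/def2-TZVP.

How often such an estimate holds was counted on some computed cases of the class; for further cases it may hold less often.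

With the geometries unchanged, a better level, ωB97M-V/def2-TZVP, gives reaction energies of -31.1 kcal/mol for the methyl member and -28.6 kcal/mol for the 3-fluorophenyl member.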